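In the reaction as drawn, `C[N:2]1[CH2:6][CH2:5][C:1]1=O>>C[N:2]=[C:1]=O.[CH2:6]=[CH2:5]`, a methyl group sits on N2, a carbonyl oxygen sits on C1, and C5 and C6 are methylene carbons, each bearing two hydrogens and no other substituent. The step drawn here, read from left to right, is a [2+2] cycloreversion of a beta-lactam to an alkene and an isocyanate. The reactant is a four-membered ring of three carbons and one nitrogen, an amide with its nitrogen and carbonyl carbon both in the ring. Within that ring, N2 is bonded to C1 and C6, and C5 is bonded to C1 and C6. The product side holds two separate molecules: methyl isocyanate, which contains N2 and C1, and ethene, made up of C5 and C6. Two bonds break, C5-C1 and C6-N2. C5-C6 rises to a double bond, and N2-C1 rises to a double bond. Between atoms that stood apart in the reactant, no bond forms. The comparison is of electronic energies in the gas phase; a reaction energy is the difference between the separate, relaxed molecules of the two sides; one set of geometries, optimised at B3LYP-D3(BJ)/def2-SVP, serves both levels. The reaction energy of this step is 17.1 kcal/mol at M06-2X/def2-TZVP, 19.0 kcal/mol at ωB97M-V/def2-TZVP; the shift is +1.9 kcal/mol. In this class, with 46 steps counted, the same change of level shifts the reaction energy by +2.5 kcal/mol in the median, by +1.6 kcal/mol to +3.2 kcal/mol in eight of ten; among those counted, this step lies inside that span. For a further step of this class, the class's rule gives its reaction energy at ωB97M-V/def2-TZVP as the one at M06-2X/def2-TZVP plus 2.5 kcal/mol; the margin is 0.9 kcal/mol (how far the span above reaches from its median); the margin tells how well the one level can stand in for the other in this class, not how accurate either is. On this step: 17.1 kcal/mol plus 2.5 kcal/mol gives 19.6 kcal/mol; the value computed at ωB97M-V/def2-TZVP is 19.0 kcal/mol, a gap of 0.6 kcal/mol, inside the margin.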